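Notes on this step, for later. The bonds to settle in `C=C[C:8](C)=[CH2:9].C[CH:1]([OH:2])[NH2:5]>>[H]/[N:5]=[CH:1]/C.C=C[C:8](C)([OH:2])[CH3:9]`: H5-C9 forms, O2-C8 forms, N5-H5 breaks, C1-O2 breaks. C1-N5 rises to a double bond, and C8-C9 drops to a single bond.

Reading the labels: on the left, C1 carries a methyl group, O2 and N5. On the right, C1 keeps its methyl group and is doubly bonded to N5. In the diene, C8 bears a methyl group and a vinyl group, and C9 is the methylene end of its double bond. O2 ends up on C8. H5 ends up on C9, which makes C9 a second methyl group on C8. The vinyl group stays as drawn on both sides. At the saddle point the reacting atoms C1, O2, C8, C9, H5 and N5 form a ring of six atoms.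

Keep straight where the geometries come from: the saddle point and the minima on both sides were optimised at B3LYP-D3(BJ)/def2-SVP in the gas phase. M06-2X/def2-TZVP and ωB97M-V/def2-TZVP are single points on those structures. What does going to each of these do to the barrier? How high is the barrier at each level? And how far apart in energy are the two sides of the reaction?

For the convention: barriers are counted from the separated molecules; unless something else is named they are given in electronic energy, in the gas phase, at B3LYP-D3(BJ)/def2-SVP.

Shifts come next. In electronic energy in the gas phase, the change from B3LYP-D3(BJ)/def2-SVP to M06-2X/def2-TZVP//B3LYP-D3(BJ)/def2-SVP raises the barrier, counted from the separated molecules, by 11.6 kcal/mol. For the other single point, in electronic energy in the gas phase, the change from B3LYP-D3(BJ)/def2-SVP to ωB97M-V/def2-TZVP//B3LYP-D3(BJ)/def2-SVP raises the barrier, counted from the separated molecules, by 8.3 kcal/mol.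

And the barriers themselves, level by level? Keeping the structures of the saddle point and of the minima on both sides as B3LYP-D3(BJ)/def2-SVP gave them, the barrier in electronic energy above the separated molecules in the gas phase is 58.2 kcal/mol at B3LYP-D3(BJ)/def2-SVP, 69.8 kcal/mol at M06-2X/def2-TZVP and 66.5 kcal/mol at ωB97M-V/def2-TZVP.

Now the two sides of the reaction, in the same order of levels. The calculation gives a 1.7 kcal/mol reaction energy in electronic energy between the separate, relaxed molecules of the two sides at B3LYP-D3(BJ)/def2-SVP in the gas phase. Next comes a 1.6 kcal/mol reaction energy in electronic energy between the separate, relaxed molecules of the two sides at M06-2X/def2-TZVP//B3LYP-D3(BJ)/def2-SVP in the gas phase. The last entry in these notes is a 0.2 kcal/mol reaction energy in electronic energy between the separate, relaxed molecules of the two sides at ωB97M-V/def2-TZVP//B3LYP-D3(BJ)/def2-SVP in the gas phase.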